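What does the step `CCC[C:1]#[N+:5][CH2-:7].C[C:4](C)=[N:2]C(F)(F)F>>CCC[C:1]1=[N:5][CH2:7][N:2](C(F)(F)F)[C:4]1(C)C` do to its bonds, where does its transition state lie, and how high is its barrier?

Two bonds have to form, C1-C4 and C7-N2, while C1-N5 drops from a triple to a double bond and C4-N2 drops to a single bond. As drawn, from left to right, this step is a 1,3-dipolar cycloaddition of a nitrile ylide to an imine. Partner A is `[CH2-:7][N+:5]#[C:1]CCC`, which bears C1, N5 and C7, and partner B is `C[C:4](C)=[N:2]C(F)(F)F`, which bears N2 and C4.

C1 carries the propyl chain and C7 is a methylene end, while C4 carries two methyl groups and N2 carries the trifluoromethyl group. Each new bond joins an end of partner A to an end of partner B, so a ring closes. The product holds a five-membered ring.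

Do the two new bonds grow at the same pace? The calculation locates a saddle point with a single imaginary frequency of 180i cm-1, and C1-C4 makes up 49% of the stretching of the two forming bonds in the imaginary mode. There the optimised structure has lengths of 2.18 Å for C1-C4 and 2.69 Å for C7-N2 at the transition state. The finished ring has a C1-C4 distance of 1.54 Å at the product end of the path and a C7-N2 distance of 1.47 Å.

How far has each bond come? The charges are IAO charges and the bond orders are of Wiberg's kind, in the IAO basis, at B3LYP-D3(BJ)/def2-SVP. C1-C4 has covered 34% of the way to its product bond order at the transition state, and C7-N2 has covered 13% of the way to its product bond order. C1-C4 is further along than C7-N2 at the transition state. Of the bonds already present, the structure has a C4-N2 bond order of 1.51 at the transition state and a C7-N5 bond order of 1.58.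

Where does this point lie between reactants and product? On average the two forming bonds stand at 23% of their change in bond order, and the saddle point is early.

Which partner gives electrons? Partner A has given up 0.29 e of charge at the transition state, and partner B has taken up 0.29 e of charge at the transition state.

What does it cost to bend each partner into shape? The level is ωB97X-D/def2-SVP//B3LYP-D3(BJ)/def2-SVP in the gas phase, the energies are given in free energy (low modes after Grimme, 1 atm) and a barrier is counted from the separated molecules, unless something else is named. The electronic distortion energy of partner A at B3LYP-D3(BJ)/def2-SVP in the gas phase, 6.4 kcal/mol, is smaller than that of partner B, 8.9 kcal/mol. The distorted partners meet with an electronic interaction energy of -19.6 kcal/mol between the two distorted partners at the transition state at B3LYP-D3(BJ)/def2-SVP in the gas phase.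

How high is the climb? The calculation gives the step a 12.9 kcal/mol barrier at ωB97X-D/def2-SVP//B3LYP-D3(BJ)/def2-SVP in the gas phase, in free energy (low modes after Grimme, 1 atm), above the separated molecules.

Where does the step end? The computed result for the whole step is a -53.9 kcal/mol reaction energy at ωB97X-D/def2-SVP//B3LYP-D3(BJ)/def2-SVP in the gas phase, in free energy (low modes after Grimme, 1 atm), between the separate, relaxed molecules of the two sides. For steps of this kind the more reliable ωB97M-V/def2-TZVP puts the reaction energy about 4 kcal/mol higher than ωB97X-D/def2-SVP does, which would make it about -50 kcal/mol in free energy for this step.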